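We begin with what the forecaster could see and what it could not: it had the drawn structures and the list of bonds that change, and it had no number from the calculation. We write the step on the board: `F[C@H:5]([CH:8]=[CH2:1])[CH2:6][C:3](Cl)=[CH2:4]>>F/[CH:5]=[CH:8]/[CH2:1][CH2:4][C:3](Cl)=[CH2:6]`. As drawn, from left to right, this step is a Cope rearrangement.

Let us read the left side slowly. C5 carries the fluorine and is joined to C8, and C8 shares a double bond with the terminal carbon C1. C5 is also joined to C6, a methylene carbon. C6 is joined to C3, which carries the chlorine and shares a double bond with the terminal carbon C4. Going across to the right side, C1-C4 forms and C5-C6 breaks. C1-C8 drops to a single bond, and so does C3-C4, while C8-C5 rises to a double bond and C6-C3 rises to a double bond. The six atoms C1, C8, C5, C6, C3 and C4 make up the ring in which all of this happens, and the transition state on our board is the chair.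

The forecaster reasoned that the two halogens would act in opposite directions. It expected the chlorine on C3 to stabilise partial radical or allylic character at that carbon and to tighten the cyclic array. It expected the fluorine on C5 to weaken C5-C6 and to loosen the array. The two effects should largely cancel, and that should leave a transition state similar to that of the unsubstituted parent. The forecaster judged that C1-C4 would be somewhat longer than C5-C6. The forecaster concluded that the transition state would be central. For the energy, the forecaster thought that both substituents would lower the barrier a little relative to the parent. It expected the step to be moderately downhill. It also expected a free-energy cost from the lost conformational freedom of the cyclic array.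

Now we turn to the calculation. The setting, unless another is named: free energy (harmonic, 1 M), ωB97M-V/def2-TZVP//B3LYP-D3(BJ)/def2-SVP, the gas phase, with a barrier measured from the reactant at its lowest located minimum. The climb from `C=C[C@@H](F)CC(=C)Cl` comes out as a barrier of 38.0 kcal/mol in free energy (harmonic, 1 M) above the reactant at its lowest located minimum at ωB97M-V/def2-TZVP//B3LYP-D3(BJ)/def2-SVP in the gas phase. The blind forecast of 33.0 kcal/mol for the barrier in free energy (harmonic, 1 M) above the reactant at its lowest located minimum at ωB97M-V/def2-TZVP//B3LYP-D3(BJ)/def2-SVP in the gas phase proved 5.0 kcal/mol too low.

Next we go to the two bonds that change most plainly. The new bond ends at a C1-C4 distance of 1.54 Å at the product end of the path, and the optimised saddle point has a C1-C4 distance of 1.88 Å at the transition state. The forecast of 2.20 Å for C1-C4 proved 0.32 Å too long. On the other side of the ring, the path begins with a C5-C6 distance of 1.54 Å at the reactant end of the path, and the saddle point has a C5-C6 distance of 1.86 Å at the transition state. The forecast of 2.03 Å for C5-C6 proved 0.17 Å too long. Set side by side, C1-C4 at the transition state, 1.88 Å, and C5-C6, 1.86 Å, are about the same.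

What do the bonds look like electronically at this point? Charges are IAO charges and bond orders are Wiberg bond orders in the IAO basis, at B3LYP-D3(BJ)/def2-SVP. The saddle point has C1-C4 with a bond order of 0.59 at the transition state and C5-C6 with a bond order of 0.59. The three atoms C1, C8 and C5 carry C1-C8 with a bond order of 1.38 and C8-C5 with a bond order of 1.32. The three atoms C4, C3 and C6 carry C3-C4 with a bond order of 1.35 and C6-C3 with a bond order of 1.33. At the two terminal carbons, the calculation has -0.27 e on C1 at the reactant end of the path and -0.25 e on C1 at the transition state, and then -0.31 e on C4 at the reactant end of the path and -0.26 e on C4 at the transition state.

What is the motion across the saddle point? The structure carries a single imaginary frequency of 559i cm-1. C1-C4 makes up 54% of the stretching of the two forming and breaking bonds in the imaginary mode, and C5-C6 makes up 46% of the stretching of the two forming and breaking bonds in the imaginary mode.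

How far have the two bonds come? C1-C4 has made 60% of its change in bond order at the transition state, and C5-C6 has made 39% of its change in bond order. At the transition state, C5-C6 is less advanced than C1-C4. The path runs in one stage, and on average the two forming and breaking bonds stand at 49% of their change in bond order at the transition state. The blind forecast that the transition state would be central holds: the transition state is central.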